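`CC(C)[C:3]1=[C:2](Cl)[C:5](=[O:7])[C:1](=[O:6])[O:9]1`

An isopropyl group sits on C3, a chlorine atom on C2, and carbonyl groups on the neighbouring C5 and C1 in the reaction `CC(C)[C:3]1=[C:2](Cl)[C:5](=[O:7])[C:1](=[O:6])[O:9]1>>CC(C)[C:3]([C:2](Cl)=[C:5]=[O:7])=[O:9].[C-:1]#[O+:6]`. The step drawn here, read from left to right, is a loss of carbon monoxide from a furan-2,3-dione to an alpha-oxoketene. The reactant `CC(C)[C:3]1=[C:2](Cl)[C:5](=[O:7])[C:1](=[O:6])[O:9]1` is a five-membered ring of C3, C2, C5, C1 and O9, with O9 as its one heteroatom. C3 and C2 are joined by the one carbon-carbon double bond of the ring. C3 carries the isopropyl group and is bonded to O9; C2 carries the chlorine and is bonded to C5. C5 bears O7 as a ketone oxygen and is bonded to C1. C1 bears O6 and is bonded to O9, and these three atoms make up an ester group inside the ring. The two carbonyl carbons, C5 and C1, are joined by a single bond. Two bonds break, O9-C1 and C1-C5, and both belong to C1, which leaves the ring with O6 as `[C-:1]#[O+:6]`. C1-O6 rises to the triple bond of carbon monoxide, drawn with a positive charge on O6 and a negative charge on C1. The ring is open in the other product, `CC(C)[C:3](=[O:9])[C:2](Cl)=[C:5]=[O:7]`. There O9-C3 rises to a double bond, C2-C3 drops to a single bond, and C5-C2 rises to a double bond. C3 is now a ketone carbon bearing the isopropyl group, and C2 keeps the chlorine. C5-O7 is drawn as a double bond on both sides of the arrow, and C5 now has two double bonds, one to C2 and one to O7. Geometries from B3LYP-D3(BJ)/def2-SVP; on them electronic energies in the gas phase, barriers from the reactant at its lowest located minimum. -2.5 kcal/mol: by so much this step's barrier moves from B3LYP-D3(BJ)/def2-SVP, 30.7 kcal/mol, to B3LYP-D3(BJ)/def2-TZVP, 28.2 kcal/mol. The 219 steps of its class computed alike show -3.4 kcal/mol in the median for that change, eight of ten between -4.3 kcal/mol and -2.9 kcal/mol: this step lies over the upper end of that span. What to allow for on a next step of this class computed alike: 0.9 kcal/mol around the barrier at B3LYP-D3(BJ)/def2-SVP with the class's median added, as in eight of ten or more of these steps. On this step itself 30.7 kcal/mol with the median added gives 27.3 kcal/mol, 0.9 kcal/mol from the 28.2 kcal/mol at B3LYP-D3(BJ)/def2-TZVP: within that allowance.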